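`CC(C)[C:8]1=[C:2](C)[CH2:6]N(C)[CH2:9]1`

I start with what is drawn. C8 carries an isopropyl group. C2 carries a methyl group. C2 and C8 share the ring double bond. C6 is joined to C2, and C9 is joined to C8. The ring nitrogen carries a methyl group and links C6 to C9. So C6 and C9 are the two saturated ring carbons. H6 sits on C6. H9 sits on C9. The full reaction is `CC(C)[C:8]1=[C:2](C)[CH2:6]N(C)[CH2:9]1>>CC(C)[c:8]1[c:2](C)[cH:6]n(C)[cH:9]1.[H][H]`. As drawn, from left to right, this step is a loss of dihydrogen from a five-membered ring (a 1,4-elimination across the ring).

I write down the changes. H9-H6 forms. H9-C9 breaks. C6-H6 breaks. That makes two bonds that break and one that forms.

Next I ask what one would expect from the structures alone. The forecaster reasoned that the methyl group on C2 and the isopropyl group on C8 would stabilize the passage about equally. The forecaster judged the two breaking bonds nearly equivalent. One would expect H9-C9, C6-H6 and H9-H6 to change at the same time. The forecaster pictured a single-stage passage. The forecaster expected a transition state roughly midway between reactant and product. The forecaster reasoned that two strong carbon-hydrogen bonds must weaken on the way up, and that this should keep the barrier high. It guessed a figure for that barrier.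

I fix the terms before any number. For the energies, unless the sentence names something else, read every energy as electronic energy at B3LYP-D3(BJ)/def2-SVP in the gas phase and every barrier as measured from the minimum at the reactant end of the path. For the bonds, by bond order is meant the Wiberg bond order in the IAO basis, by charge the IAO charge.

I walk the path from the reactant end. My eyes go to H9-H6, H9-C9 and C6-H6. At 1% of the stretch of the path in which the bonds change, the electronic energy at B3LYP-D3(BJ)/def2-SVP in the gas phase is 18.7 kcal/mol above the minimum at the reactant end of the path, with H9-H6 at 1.73 Å (bond order 0.04), H9-C9 at 1.17 Å (0.86), C6-H6 at 1.17 Å (0.86).

Where does the transition state lie? The transition state lies at 36% of the stretch of the path in which the bonds change. I look at the same three bonds there. At 36% of the stretch of the path in which the bonds change, the electronic energy at B3LYP-D3(BJ)/def2-SVP in the gas phase is 46.3 kcal/mol above the minimum at the reactant end of the path, with H9-H6 at 1.11 Å (bond order 0.40), H9-C9 at 1.51 Å (0.47), C6-H6 at 1.51 Å (0.47).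

I compare the two bonds to carbon, H9-C9 and C6-H6. H9-C9 and C6-H6 are about equally far along at the transition state. The blind forecast that the transition state would be central holds: at the transition state the three forming and breaking bonds stand, on average, at 46% of their change in bond order; under 40% counts as early and over 60% as late, so it is central; the per cent of the stretch measures something else, the place on the way.

I turn to the sequence. Do H9-C9 and H9-H6 change together or one after the other? The blind forecast that the two bonds would change together along the path holds: along the path H9-C9 and H9-H6 change together. And how many stages does the path have? The forecast that the path would run in one stage holds: along the path the bonds change in one stage.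

Now I want the height of that transition state. The calculation puts the climb at a barrier of 48.9 kcal/mol above the minimum at the reactant end of the path, in electronic energy at ωB97M-V/def2-TZVP//B3LYP-D3(BJ)/def2-SVP in the gas phase. Beside it stands a barrier of 46.3 kcal/mol above the minimum at the reactant end of the path, in electronic energy at B3LYP-D3(BJ)/def2-SVP in the gas phase. Concerning the height, the blind forecast of 41.0 kcal/mol for the barrier in electronic energy above the minimum at the reactant end of the path at B3LYP-D3(BJ)/def2-SVP in the gas phase came out 5.3 kcal/mol too low.

From the point at 36% of the stretch of the path in which the bonds change, the energy has 41.2 kcal/mol yet to fall to the minimum at the product end of the path. Next comes a 5.1 kcal/mol reaction energy between the minima at the two ends of the path, in electronic energy at B3LYP-D3(BJ)/def2-SVP in the gas phase.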